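`FC(F)(F)[C:2]1=[CH:9][C@@H:7](c2ccccc2)[N:4]=[N:8][CH2:5]1`

Study notes, starting from what the drawing puts at the reacting atoms: C7 carries a phenyl group and one hydrogen and is bonded to N4, while the methylene carbon C5 is bonded to N8 and to C2, and C2 carries a trifluoromethyl group. The step as drawn is `FC(F)(F)[C:2]1=[CH:9][C@@H:7](c2ccccc2)[N:4]=[N:8][CH2:5]1>>FC(F)(F)[C:2](/[CH:9]=[CH:7]\c1ccccc1)=[CH2:5].[N:4]#[N:8]`. The step drawn here, read from left to right, is a retro-Diels-Alder loss of dinitrogen from a 3,6-dihydropyridazine to a diene. The reactant has one six-membered ring with two nitrogens and four carbons in it, running C2, C9, C7, N4, N8, C5 and back to C2. It has two double bonds, one between N4 and N8 and one between C2 and C9. C9 has a single hydrogen, and C7 is the one stereocentre in the drawing. The right-hand side holds two separate molecules. One is dinitrogen, made up of N4 and N8 with a triple bond between them. The other is an open-chain diene, with C5 as its methylene end and the phenyl group at its far end on C7. In the diene C7 is an alkene carbon with one hydrogen, and its double bond to C9 is drawn cis, with C2 and the phenyl group on the same side. Two bonds break, C7-N4 and C5-N8. C7-C9 rises to a double bond. C2-C5 rises to a double bond as well. C9-C2 drops to a single bond, and it is the link between the two alkene units of the diene. Electronic energies in the gas phase are used throughout; by reaction energy is meant the difference between the separate, relaxed molecules of the two sides; the geometries come from B3LYP-D3(BJ)/def2-SVP and stay the same at both levels. This step's reaction energy is -30.5 kcal/mol at B3LYP-D3(BJ)/def2-SVP and -36.3 kcal/mol at B3LYP-D3(BJ)/def2-TZVP: the reaction energy shifts by -5.8 kcal/mol. Within the class, over 345 counted steps, shifts run from -6.6 kcal/mol to -5.5 kcal/mol in eight cases of ten, with a median of -6.1 kcal/mol; this step, one of those counted, lies inside that span. For a further step in this class, the reaction energy at B3LYP-D3(BJ)/def2-TZVP is estimated as the one at B3LYP-D3(BJ)/def2-SVP less 6.1 kcal/mol, usually to within 0.6 kcal/mol (how far the span above reaches from its median); what the margin covers is the shift's spread among the counted steps, not the error of either level. For this step the rule yields -30.5 kcal/mol less 6.1 kcal/mol, that is -36.6 kcal/mol; at B3LYP-D3(BJ)/def2-TZVP the calculation gives -36.3 kcal/mol; the difference, 0.3 kcal/mol, is inside the margin.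

How often such an estimate holds was counted on some computed cases of the class; for further cases it may hold less often.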